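The bonds to be made in `O=C(c1cccc([C:3]#[N+:1][S-:9])c1)C(F)(F)F.Cl[C:7]#[CH:6]>>O=C(c1cccc(-[c:3]2[n:1][s:9][cH:6][c:7]2Cl)c1)C(F)(F)F` are C3-C7 and S9-C6, and no bond has to be broken outright. As drawn, from left to right, this step is a 1,3-dipolar cycloaddition of a nitrile sulfide to an alkyne. The nitrile sulfide `O=C(c1cccc([C:3]#[N+:1][S-:9])c1)C(F)(F)F` carries the three-atom chain C3, N1, S9: C3 is joined to N1 by a triple bond, N1 bears the formal positive charge, and S9, bound to N1, bears the formal negative charge. C3 is the carbon end of that chain and is bonded directly to a benzene ring. On that ring a trifluoroacetyl group stands meta to the carbon that holds C3; this group is a ketone carbonyl whose carbon also bears a trifluoromethyl group. The alkyne `[CH:6]#[C:7]Cl` has just two carbon atoms, C6 and C7, joined by a triple bond. C7 carries a chlorine atom and C6 carries a hydrogen atom, so the two ends of the alkyne differ. The new bonds pair the ends of the two molecules in one definite way: C3, the aryl-bearing carbon, bonds to C7, the chlorine-bearing carbon, and S9, the sulfur end, bonds to C6, the carbon with the hydrogen atom. C3-N1 and C7-C6 stay in place, but each is drawn triple in its reactant and as a ring bond in the product. The link between nitrogen and sulfur remains. The formal charges on N1 and S9 are gone in the drawn product `O=C(c1cccc(-[c:3]2[n:1][s:9][cH:6][c:7]2Cl)c1)C(F)(F)F`, a neutral isothiazole. Its ring is five-membered, and its atoms run C3, N1, S9, C6, C7 around the ring. Each substituent keeps its carbon: the aryl group stays on C3, the chlorine atom stays on C7, next to C3, and the hydrogen atom stays on C6, next to S9. The chlorine atom and the aryl group therefore end up on neighbouring ring carbons, while the ring carbon beside sulfur bears hydrogen. The trifluoroacetyl group stays on the benzene ring, and none of its bonds changes between the two sides of the reaction. N1 and S9 carry no substituent at all. How far have C3-C7 and S9-C6 come at the saddle point? How far a bond has come means the share that it has made of its change in Wiberg bond order between the path's two ends; energies are electronic, at B3LYP-D3(BJ)/def2-SVP, in the gas phase, counted from the complex of the two partners. The barrier comes to 15.6 kcal/mol, the reaction energy to -78.0 kcal/mol. The saddle point in numbers: C3-C7 2.38 Å (bond order 0.21) and S9-C6 2.68 Å (bond order 0.25). On the mean the two forming bonds have come 19% of their way at the saddle point; the 205 steps of its class computed alike show a median of 18%, eight of ten between 16% and 20%: this step lies at the upper edge of that span, within a point of its end. Halved at the median of their reaction energies, -75.4 kcal/mol, these steps show a median of 17% at the saddle points of the more downhill half and of 19% in the other half: in this class the bonds have come less far at the saddle points of the more downhill steps; this step is of the more downhill half. Its class beside two others computed alike, in the order of their median reaction energies; each gives that median and the median of how far the bonds have come at the saddle points: this step's class, 205 steps: -75.4 kcal/mol, 18%; a hetero-Diels-Alder reaction of a diene with a heterodienophile, 614 steps: -15.4 kcal/mol, 43%; a 1,5-electrocyclisation of a vinyldiazo compound to a 3H-pyrazole, 58 steps: -2.4 kcal/mol, 41%. Within 2 points of the median of this step's class: there lie eight of ten or more of its steps, and so much a next step of the class has to allow for; less far the more downhill that next step is. On the same geometries the more reliable ωB97M-V/def2-TZVP gives this step a reaction energy of -86.9 kcal/mol. At ωB97M-V/def2-TZVP the median reaction energy for this step's class would be about -83 kcal/mol in place of -75.4 kcal/mol. At ωB97M-V/def2-TZVP the median reaction energy for the 1,5-electrocyclisation of a vinyldiazo compound to a 3H-pyrazole would be about -9 kcal/mol in place of -2.4 kcal/mol.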